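The two reactants are `O=c1o[cH:9][cH:1][cH:7][c:5]1F` and `C[Si](C)(C)[C:3]#[CH:6]`. In the six-membered lactone ring, C5 bears the fluorine and sits next to the carbonyl carbon, while C9 is bonded to the ring oxygen; C7 and C1 lie between them. In the alkyne, C3 carries the trimethylsilyl group and C6 carries a hydrogen. The product `C[Si](C)(C)[C:3]1=[CH:6][C@H:9]2OC(=O)[C@:5]1(F)[CH:7]=[CH:1]2` is bicyclic. C5-C3 forms and C9-C6 forms. C7-C1 rises to a double bond, while C5-C7 and C1-C9 drop to single bonds. C3-C6 is a double bond in the product, and the fluorine then stands at a bridgehead next to the silyl-bearing carbon.

From the structures, the forecaster reasoned that giving up the delocalization of the lactone ring should be part of the price. It reasoned that the ester group would leave the ring carbons poor in electrons, and that a partner carrying only a silyl group would give scant electronic help. The fluorine was mistakenly expected to make C5 pyramidalize reluctantly (fluorine generally eases pyramidalization of the carbon that bears it), and bending the linear alkyne was expected to add a further cost. The forecaster concluded that the barrier would lie above that of an activated pair. For the reaction energy, the forecaster argued that the gain from trading two pi bonds for two sigma bonds would be offset by the lost delocalization and by the cost of the bridged skeleton.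

A convention is needed at this point: unless something else is named, an energy here is an electronic energy at ωB97M-V/def2-TZVP on geometries from B3LYP-D3(BJ)/def2-SVP in the gas phase, and a barrier is counted from the separated molecules. The saddle point then stands at a 19.3 kcal/mol barrier in electronic energy above the separated molecules at ωB97M-V/def2-TZVP//B3LYP-D3(BJ)/def2-SVP in the gas phase. On the height of the climb, the blind forecast of 28.0 kcal/mol for the barrier in electronic energy above the separated molecules at ωB97M-V/def2-TZVP//B3LYP-D3(BJ)/def2-SVP in the gas phase was 8.7 kcal/mol too high. The product side is reached with a -36.5 kcal/mol reaction energy in electronic energy between the separate, relaxed molecules of the two sides at ωB97M-V/def2-TZVP//B3LYP-D3(BJ)/def2-SVP in the gas phase. The blind forecast of -26.0 kcal/mol for the reaction energy in electronic energy between the separate, relaxed molecules of the two sides at ωB97M-V/def2-TZVP//B3LYP-D3(BJ)/def2-SVP in the gas phase was 10.5 kcal/mol too high.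

The same saddle point carries other numbers at other levels: with the saddle point and the minima on both sides kept as optimised at B3LYP-D3(BJ)/def2-SVP, the barrier in electronic energy above the separated molecules in the gas phase comes to 12.7 kcal/mol at B3LYP-D3(BJ)/def2-SVP, 22.8 kcal/mol at B3LYP/6-31G(d), 17.4 kcal/mol at M06-2X/6-311+G(d,p), 15.0 kcal/mol at PBE0-D3(BJ)/def2-TZVP and 19.3 kcal/mol at ωB97M-V/def2-TZVP. Against the level of the geometries, in electronic energy in the gas phase, the change from B3LYP-D3(BJ)/def2-SVP to B3LYP/6-31G(d)//B3LYP-D3(BJ)/def2-SVP raises the barrier, counted from the separated molecules, by 10.2 kcal/mol. For the second functional, in electronic energy in the gas phase, the change from B3LYP-D3(BJ)/def2-SVP to M06-2X/6-311+G(d,p)//B3LYP-D3(BJ)/def2-SVP raises the barrier, counted from the separated molecules, by 4.8 kcal/mol. For the third, in electronic energy in the gas phase, the change from B3LYP-D3(BJ)/def2-SVP to PBE0-D3(BJ)/def2-TZVP//B3LYP-D3(BJ)/def2-SVP raises the barrier, counted from the separated molecules, by 2.3 kcal/mol. The medium comes as the final variable. In the calculation, going from the gas phase to a conductor-like polarizable continuum model of acetonitrile at B3LYP-D3(BJ)/def2-SVP, in electronic energy, raises the barrier, counted from the separated molecules, by 1.6 kcal/mol. With the other model of that solvent, going from the gas phase to the SMD (solvation model based on density) continuum model of acetonitrile at B3LYP-D3(BJ)/def2-SVP, in electronic energy, moves the barrier, counted from the separated molecules, by 0.7 kcal/mol, which counts as about the same. For toluene, going from the gas phase to a conductor-like polarizable continuum model of toluene at B3LYP-D3(BJ)/def2-SVP, in electronic energy, moves the barrier, counted from the separated molecules, by 0.9 kcal/mol, which counts as about the same, and going from the gas phase to the SMD (solvation model based on density) continuum model of toluene at B3LYP-D3(BJ)/def2-SVP, in electronic energy, moves the barrier, counted from the separated molecules, by 0.3 kcal/mol, which counts as about the same.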